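Start with what sits on the reacting atoms in `COc1ccc[c:9]([O:2]/[C:7](C)=[N:6]/C)c1>>COc1ccc[c:9]([N:6](C)[C:7](C)=[O:2])c1`. C9 is a ring carbon with a methoxy group meta to it, and it carries O2. O2 is joined to C7, which bears a methyl group and a double bond to N6, and N6 bears a methyl group of its own. What changes? C9-N6 forms and C9-O2 breaks. O2-C7 rises to a double bond and C7-N6 drops to a single bond. The step drawn here, read from left to right, is a Chapman rearrangement.

How hard should the climb be? The forecaster reasoned that the ring had no strongly withdrawing group to help at C9. It reasoned that the meta methoxy group could offer only weak inductive help. The forecaster expected N6 to be a modest nucleophile reaching C9 at a poor angle. It expected O2 to leave along a poor trajectory as well. The forecaster concluded that these features would all push the barrier up.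

Should the reaction release energy? The forecaster expected the step to run clearly downhill. It reasoned that the product's carbonyl and nitrogen lone pair would enjoy strong delocalization. It expected the new carbon-oxygen double bond and aryl-nitrogen bond to outweigh the carbon-nitrogen double bond and aryl-oxygen bond they would replace.

How high is the saddle point, then? From here on, barriers are counted from the reactant at its lowest located minimum; unless something else is named they are given in electronic energy, in the gas phase, at ωB97M-V/def2-TZVP//B3LYP-D3(BJ)/def2-SVP. The calculation arrives at a barrier of 39.6 kcal/mol in electronic energy above the reactant at its lowest located minimum at ωB97M-V/def2-TZVP//B3LYP-D3(BJ)/def2-SVP in the gas phase. The blind forecast of 42.0 kcal/mol for the barrier in electronic energy above the reactant at its lowest located minimum at ωB97M-V/def2-TZVP//B3LYP-D3(BJ)/def2-SVP in the gas phase came out 2.4 kcal/mol too high.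

Does that height stay put at other levels of theory? With the saddle point and the minima on both sides kept as optimised at B3LYP-D3(BJ)/def2-SVP, the barrier in electronic energy above the reactant at its lowest located minimum in the gas phase comes to 41.4 kcal/mol at B3LYP-D3(BJ)/def2-SVP, 39.9 kcal/mol at PBE0-D3(BJ)/def2-SVP, 40.1 kcal/mol at ωB97X-D/6-311+G(d,p) and 39.6 kcal/mol at ωB97M-V/def2-TZVP. Two shifts start from the level of the geometries. Going from B3LYP-D3(BJ)/def2-SVP to PBE0-D3(BJ)/def2-SVP//B3LYP-D3(BJ)/def2-SVP, in electronic energy in the gas phase, lowers the barrier, counted from the reactant at its lowest located minimum, by 1.5 kcal/mol. Likewise, going from B3LYP-D3(BJ)/def2-SVP to ωB97X-D/6-311+G(d,p)//B3LYP-D3(BJ)/def2-SVP, in electronic energy in the gas phase, lowers the barrier, counted from the reactant at its lowest located minimum, by 1.3 kcal/mol.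

Where does the step lead? The step has a reaction energy in electronic energy between the minima at the two ends of the path at ωB97M-V/def2-TZVP//B3LYP-D3(BJ)/def2-SVP in the gas phase that comes to -19.5 kcal/mol. It also has a reaction energy in electronic energy between the minima at the two ends of the path at B3LYP-D3(BJ)/def2-SVP in the gas phase that comes to -19.1 kcal/mol. The two sides have a reaction energy in electronic energy between the separate, relaxed molecules of the two sides at ωB97M-V/def2-TZVP//B3LYP-D3(BJ)/def2-SVP in the gas phase that comes to -21.6 kcal/mol. The blind forecast of -16.0 kcal/mol for the reaction energy in electronic energy between the separate, relaxed molecules of the two sides at ωB97M-V/def2-TZVP//B3LYP-D3(BJ)/def2-SVP in the gas phase came out 5.6 kcal/mol too high.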